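Which bonds change when `CC(=O)O[C:3]1=[C:6](C)[O:5][C:8](=[O:4])[C:1]1=[O:2]>>CC(=O)O[C:3]([C:6](C)=[O:5])=[C:1]=[O:2].[C-:8]#[O+:4]` runs from left to right, and what barrier does the calculation give for that step?

Two bonds have to break, O5-C8 and C8-C1, and no new bond forms between atoms that were apart. The step drawn here, read from left to right, is a loss of carbon monoxide from a furan-2,3-dione to an alpha-oxoketene.

Start with the reactant, `CC(=O)O[C:3]1=[C:6](C)[O:5][C:8](=[O:4])[C:1]1=[O:2]`. Its five-membered ring runs through C1, C3, C6, O5 and C8 and closes back on C1, with O5 as the one ring oxygen. C1 and C8 are neighbours in that ring, and each carries a carbonyl oxygen outside it: O2 on C1, O4 on C8. C3 and C6 share the ring's carbon-carbon double bond. C3 bears the acetoxy group through its ester oxygen, and C6 bears a methyl group as well as the ring oxygen O5.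

Now look at the two bonds that break. Both belong to C8, the ring atom between O5 and C1. With O5-C8 and C8-C1 gone, the ring is open and C8 is left bonded to O4 alone. C8-O4 rises to a triple bond, and this pair departs as carbon monoxide, `[C-:8]#[O+:4]`, drawn with a formal minus charge on C8 and a formal plus charge on O4.

The rest of the atoms stay in one open chain, `CC(=O)O[C:3](=[C:1]=[O:2])[C:6](C)=[O:5]`. O5-C6 rises to a double bond, which gives a methyl ketone at C6. C3-C6 drops to a single bond, and C1-C3 rises to a double bond, which gives the ketene at C3 and C1, with the acetoxy group on C3. The C1-O2 bond is drawn double on both sides.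

Gas phase, electronic energies, barriers from the reactant at its lowest located minimum; the geometries come from B3LYP-D3(BJ)/def2-SVP. This step's barrier is 31.5 kcal/mol at M06-2X/def2-TZVP and 30.4 kcal/mol at ωB97M-V/def2-TZVP: it moves by -1.1 kcal/mol. Its class, 219 steps computed alike, has a median of -1.0 kcal/mol for that change, with eight of ten from -1.5 kcal/mol to -0.4 kcal/mol: this step lies inside that span. Add the class's median to a barrier at M06-2X/def2-TZVP: in eight of ten or more of these steps the sum lay within 0.6 kcal/mol of the barrier at ωB97M-V/def2-TZVP; on a next step of the class allow for as much. For this step too the sum came within the allowance: 30.5 kcal/mol, 0.1 kcal/mol from its barrier at ωB97M-V/def2-TZVP.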